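Start with what you can read off the drawing: `[BH3-:4][NH3+:8].C[C:5](C)=[N:3]c1ccccc1Cl>>[BH2:4][NH2:8].C[CH:5](C)[NH:3]c1ccccc1Cl`. As drawn, from left to right, this step is a transfer of two hydrogens from an amine borane to an imine. What sits at the reacting atoms? In the amine borane `[BH3-:4][NH3+:8]`, B4 and N8 are bonded to each other, and each carries three hydrogens: H4 is one of those on B4, H8 one of those on N8. Boron bears a formal negative charge and nitrogen a formal positive charge. In the imine `C[C:5](C)=[N:3]c1ccccc1Cl`, C5 carries two methyl groups and is doubly bonded to N3. N3 carries a benzene ring, with a chlorine on the ring carbon next to the one attached to N3. Which bonds change? B4-H4 breaks, and H4 passes to C5, where H4-C5 forms. H8-N8 breaks, and H8 passes to N3, where H8-N3 forms. C5-N3 drops to a single bond. And what do you end up with? The products are `[BH2:4][NH2:8]`, with two hydrogens each on B4 and N8 and no formal charges, and the amine `CC(C)Nc1ccccc1Cl`. A solvent model enters by single points alone, on the geometries optimised in the gas phase; all barriers rest on electronic energies from B3LYP-D3(BJ)/def2-SVP; each barrier stands above the separated molecules. This step's barrier is 6.4 kcal/mol in the gas phase and 17.7 kcal/mol in a conductor-like polarizable continuum model of acetonitrile, a shift of +11.3 kcal/mol with the change of medium. Looking at all 117 counted steps of this class, the median shift of the barrier is +9.4 kcal/mol; eight of ten lie between +6.9 kcal/mol and +11.1 kcal/mol; this step belongs to those counted and lies above that span. When a further step of the class is taken up, add 9.4 kcal/mol to its barrier in the gas phase to estimate the one in the conductor-like model of acetonitrile; that estimate has a margin of 2.5 kcal/mol (so far does the span reach from its median); what the margin covers is the shift's spread among the counted steps, not a model's error. Carried out on this step, the rule gives 6.4 kcal/mol plus 9.4 kcal/mol, that is 15.8 kcal/mol; the calculation in the conductor-like model of acetonitrile gives 17.7 kcal/mol; the gap, 1.9 kcal/mol, lies inside the margin; had nothing been added, 11.3 kcal/mol would lie between the two; the margin goes by the span's longer side, so a step past the end that lies nearer the median may still be inside it. On the same geometries the more reliable ωB97M-V/def2-TZVP gives this step a gas-phase barrier of 14.4 kcal/mol.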